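Which bonds have to change in `CO[C@H:9]1[CH:1]=[C:8](Cl)[C:4]1=O>>CO/[CH:9]=[CH:1]\[C:8](Cl)=[C:4]=O`? C4-C9 breaks, and that opens the ring. C4-C8 rises to a double bond, C1-C9 rises to a double bond, and C8-C1 drops to a single bond. The reactant is a four-membered ring that carries a methoxy group, a chlorine and a ketone; the product is an open chain. How high is the barrier to this change, and what exactly does that question ask? Which kind of energy is meant, and from what starting point is it counted?

The step drawn here, read from left to right, is an electrocyclic ring opening of a cyclobutenone to a vinylketene.

A sceptic wants those terms fixed ahead of any figure. Here, barriers are counted from the reactant at its lowest located minimum; unless something else is named they are given in electronic energy, in the gas phase, at ωB97M-V/def2-TZVP//B3LYP-D3(BJ)/def2-SVP. On those terms the calculation gives a barrier of 38.6 kcal/mol in electronic energy above the reactant at its lowest located minimum at ωB97M-V/def2-TZVP//B3LYP-D3(BJ)/def2-SVP in the gas phase.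

What happens to that figure once the vibrations enter? Going from electronic energy to electronic energy with zero-point energy at B3LYP-D3(BJ)/def2-SVP in the gas phase lowers the barrier, counted from the reactant at its lowest located minimum, by 1.6 kcal/mol. The step then has a barrier of 37.0 kcal/mol in electronic energy with zero-point energy above the reactant at its lowest located minimum at ωB97M-V/def2-TZVP//B3LYP-D3(BJ)/def2-SVP in the gas phase.

Enthalpy is the next kind of energy to check. Going from electronic energy to enthalpy at B3LYP-D3(BJ)/def2-SVP in the gas phase lowers the barrier, counted from the reactant at its lowest located minimum, by 1.6 kcal/mol. Carried over to the saddle point of this step, that gives a barrier of 37.0 kcal/mol in enthalpy above the reactant at its lowest located minimum at ωB97M-V/def2-TZVP//B3LYP-D3(BJ)/def2-SVP in the gas phase.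

The free energy of activation is the difference in free energy between the saddle point and the starting reactant, the quantity that enters the rate of a step. Going from electronic energy to free energy (harmonic, 1 atm) at B3LYP-D3(BJ)/def2-SVP in the gas phase lowers the barrier, counted from the reactant at its lowest located minimum, by 1.5 kcal/mol. The step now shows a barrier of 37.1 kcal/mol in free energy (harmonic, 1 atm) above the reactant at its lowest located minimum at ωB97M-V/def2-TZVP//B3LYP-D3(BJ)/def2-SVP in the gas phase.

What has to be known about the low modes? Given their own treatment, they leave the step with a barrier of 37.1 kcal/mol in free energy (low modes after Grimme, 1 atm) above the reactant at its lowest located minimum at ωB97M-V/def2-TZVP//B3LYP-D3(BJ)/def2-SVP in the gas phase.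

And the standard state? The calculation has a barrier of 37.1 kcal/mol in free energy (harmonic, 1 M) above the reactant at its lowest located minimum at ωB97M-V/def2-TZVP//B3LYP-D3(BJ)/def2-SVP in the gas phase. With both choices made, the step has a barrier of 37.1 kcal/mol in free energy (low modes after Grimme, 1 M) above the reactant at its lowest located minimum at ωB97M-V/def2-TZVP//B3LYP-D3(BJ)/def2-SVP in the gas phase.

One question remains about the zero of the count. The path has a minimum of its own at the reactant end, and that minimum is a second starting point. Counted from there, the step has a barrier of 37.9 kcal/mol in electronic energy above the minimum at the reactant end of the path at ωB97M-V/def2-TZVP//B3LYP-D3(BJ)/def2-SVP in the gas phase.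

Where does the step lead? The path has a reaction energy in electronic energy between the minima at the two ends of the path at B3LYP-D3(BJ)/def2-SVP in the gas phase that comes to -0.1 kcal/mol. It also has a reaction energy in electronic energy between the minima at the two ends of the path at ωB97M-V/def2-TZVP//B3LYP-D3(BJ)/def2-SVP in the gas phase that comes to 4.3 kcal/mol.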